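`CC/[N:7]=[C:4](\C)[CH-:6][N+:9]#[C:1]c1ccc(F)cc1`

I start with the groups. N7 carries an ethyl group and is double-bonded to C4. C4 carries a methyl group and is joined to C6. C6 holds one hydrogen and the formal negative charge. N9 stands next to C6, holds the formal positive charge, and has a triple bond to C1. C1 carries a phenyl ring with a fluorine at the para position. I write the step out as drawn: `CC/[N:7]=[C:4](\C)[CH-:6][N+:9]#[C:1]c1ccc(F)cc1>>CC[n:7]1[c:4](C)[cH:6][n:9][c:1]1-c1ccc(F)cc1`

As drawn, from left to right, this step is a ring closure of a C-imidoyl nitrile ylide to an imidazole.

I read the changes off the drawing. C1-N7 forms and closes a ring. The ring of the product has five members, two of them nitrogen. C4-N7 drops to a single bond. C6-C4 rises to a double bond. C1-N9 drops from a triple to a double bond. The product carries no formal charges.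

Four things are open. How high is the climb to the saddle point? What becomes of that number when I change the kind of energy? From which starting point do I count? How far down does the step end?

I fix my convention now: what follows is electronic energy at ωB97M-V/def2-TZVP on geometries from B3LYP-D3(BJ)/def2-SVP in the gas phase, with each barrier counted from the reactant at its lowest located minimum, wherever nothing else is named. I begin with the bare electronic energy. The calculation puts the saddle point at a barrier of 4.3 kcal/mol at ωB97M-V/def2-TZVP//B3LYP-D3(BJ)/def2-SVP in the gas phase, in electronic energy, above the reactant at its lowest located minimum.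

Now the zero-point term. I write down a barrier of 4.1 kcal/mol at ωB97M-V/def2-TZVP//B3LYP-D3(BJ)/def2-SVP in the gas phase, in electronic energy with zero-point energy, above the reactant at its lowest located minimum. Next comes enthalpy. I note a barrier of 3.7 kcal/mol at ωB97M-V/def2-TZVP//B3LYP-D3(BJ)/def2-SVP in the gas phase, in enthalpy, above the reactant at its lowest located minimum. Then free energy. The climb comes out as a barrier of 4.5 kcal/mol at ωB97M-V/def2-TZVP//B3LYP-D3(BJ)/def2-SVP in the gas phase, in free energy (harmonic, 1 atm), above the reactant at its lowest located minimum. Then the low modes. I record a barrier of 4.5 kcal/mol at ωB97M-V/def2-TZVP//B3LYP-D3(BJ)/def2-SVP in the gas phase, in free energy (low modes after Grimme, 1 atm), above the reactant at its lowest located minimum.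

One choice remains, the standard state. The standard state of a free energy for a dissolved species is the reference concentration at which that free energy is quoted. I take the harmonic treatment again and get a barrier of 4.5 kcal/mol at ωB97M-V/def2-TZVP//B3LYP-D3(BJ)/def2-SVP in the gas phase, in free energy (harmonic, 1 M), above the reactant at its lowest located minimum. I take the Grimme treatment and get a barrier of 4.5 kcal/mol at ωB97M-V/def2-TZVP//B3LYP-D3(BJ)/def2-SVP in the gas phase, in free energy (low modes after Grimme, 1 M), above the reactant at its lowest located minimum.

Now the starting point of the count. All those barriers start from the reactant at its lowest located minimum. The minimum at the reactant end of the path is a starting point of its own. Counted from there, the calculation has a barrier of 3.5 kcal/mol at ωB97M-V/def2-TZVP//B3LYP-D3(BJ)/def2-SVP in the gas phase, in electronic energy, above the minimum at the reactant end of the path.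

Last, I ask where the step leads. The step shows a -66.3 kcal/mol reaction energy at ωB97M-V/def2-TZVP//B3LYP-D3(BJ)/def2-SVP in the gas phase, in electronic energy, between the minima at the two ends of the path. The step has a -60.2 kcal/mol reaction energy at B3LYP-D3(BJ)/def2-SVP in the gas phase, in electronic energy, between the minima at the two ends of the path.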